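I start with what is drawn. The acid is `CC(=O)O`, with labels `C[C:4](=O)[OH:9]`. C4 carries a methyl group, a doubly bonded oxygen and the hydroxyl oxygen O9. The other molecule is `[H]/N=C/N`, with labels `[H]/N=[CH:2]/[NH2:3]`. C2 carries one hydrogen, a doubly bonded nitrogen and the amino nitrogen N3.

Now the products: `C[C:4]([NH2:3])=O` and `[H]/N=[CH:2]/[OH:9]`. The amino group has moved to C4. The hydroxyl group has moved to C2. I list the bonds. C4-N3 forms. O9-C2 forms. C4-O9 breaks. N3-C2 breaks. Each group keeps the hydrogens it is drawn with. The reacting atoms C4, N3, C2 and O9 form a ring of four atoms at the transition state.

What would one expect from the drawing alone? The forecaster reasoned that C4 should be the readier carbon to be attacked, since it bears the carbonyl oxygen. The forecaster thought that N3 should be the readier attacker of the two heteroatoms. It reasoned that the new bond from N3 to C4 would therefore start to form while the hydroxyl group was still attached to C4. The forecaster pictured O9 swinging over to C2 only afterwards, and it thought that both old bonds would then give way. The forecaster concluded that the motion would pass over a single saddle but in two stages, addition and then departure. The forecaster judged that the saddle should lie near the middle of the path. For the height, the forecaster argued that a four-atom ring with no proton relay should be costly.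

Now I walk the path. I fix my conventions once: what follows is electronic energy at B3LYP-D3(BJ)/def2-SVP in the gas phase wherever nothing else is named, with each barrier counted from the complex of the two partners. On the bonds, the bond orders are of Wiberg's kind, in the IAO basis.

I go to the top and look at all four bonds of the ring there: at 58% of the stretch of the path in which the bonds change the electronic energy at B3LYP-D3(BJ)/def2-SVP in the gas phase is 83.0 kcal/mol above the complex of the two partners, with C4-N3 at 1.55 Å (bond order 0.79), O9-C2 at 1.71 Å (0.52), C4-O9 at 2.03 Å (0.26), N3-C2 at 1.54 Å (0.81). That point is the saddle. On its position, the blind forecast that the transition state would be central holds: judged by how far the bond changes have come, the transition state is central.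

How high is the climb? The path's own answer is an 83.0 kcal/mol barrier in electronic energy above the complex of the two partners at B3LYP-D3(BJ)/def2-SVP in the gas phase. A single-point energy on the same geometry yields a 78.0 kcal/mol barrier in electronic energy above the complex of the two partners at ωB97M-V/def2-TZVP//B3LYP-D3(BJ)/def2-SVP in the gas phase. For the height, then: the blind forecast of 45.0 kcal/mol for the barrier in electronic energy above the complex of the two partners at B3LYP-D3(BJ)/def2-SVP in the gas phase was 38.0 kcal/mol too low.

Next question: do the two breaking bonds go at once? In the calculation, along the path N3-C2 lags behind C4-O9. The two bonds at C4 are a separate matter, and here the blind forecast that C4-N3 would change before C4-O9 along the path has the numbers leaning against it: set against those at the product end, the bond orders at the saddle put C4-O9 ahead, though the lead is not large enough on every measure for a firm call. The forecast that the path would run in two stages does not hold: along the path the bonds change in one stage.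

I finish at the product end and check where the four atoms stand: at 99% of the stretch of the path in which the bonds change the electronic energy at B3LYP-D3(BJ)/def2-SVP in the gas phase is 23.0 kcal/mol above the complex of the two partners, with C4-N3 at 1.37 Å (bond order 1.21), O9-C2 at 1.34 Å (1.10), C4-O9 at 2.72 Å (0.01), N3-C2 at 2.85 Å (0.01).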